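In `C[C@H:9]1[S:1][CH:8]=[C:3]1c1ccco1>>C/[CH:9]=[C:3](\c1ccco1)[CH:8]=[S:1]`, S1-C9 is the bond that breaks, and no bond forms between atoms that were apart. The reactant holds a four-membered ring of one sulfur and three carbons, and the drawing opens it. Around that ring, S1-C8 rises to a double bond, C3-C9 rises to a double bond, and C8-C3 drops to a single bond.

The partner case is `CC[C:3]1=[CH:8][S:1][C@H:9]1C>>CC/[C:3]([CH:8]=[S:1])=[CH:9]\C`, with the same labelled atoms and the same bonds changing. One thing separates the two: the group on C3, a 2-furyl ring in one member and an ethyl chain in the other. C3 is neither end of S1-C9. It is joined to C9, which is one end, and to C8, and it stands in both C3-C9 and C8-C3. The varied group sits one atom away from the breaking bond, on a ring atom whose own bonds are redrawn.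

What does exchanging one group at that position do to the barrier? Does the transition state catch S1-C9 at a different stage of its change? And where does each step end relative to its reactant?

For the energies, unless something else is named, an energy here is an electronic energy at ωB97M-V/def2-TZVP on geometries from B3LYP-D3(BJ)/def2-SVP in the gas phase and a barrier is counted from the reactant at its lowest located minimum. As for the height of the barrier, going from the 2-furyl member to the ethyl member raises the barrier in electronic energy above the reactant at its lowest located minimum at ωB97M-V/def2-TZVP//B3LYP-D3(BJ)/def2-SVP in the gas phase by 1.2 kcal/mol, from 27.5 kcal/mol to 28.7 kcal/mol.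

Next comes S1-C9, the bond that breaks. Here the bond orders are of Wiberg's kind, in the IAO basis, at B3LYP-D3(BJ)/def2-SVP. Set side by side, the share of its change in bond order that S1-C9 has made at the transition state of the 2-furyl member, 49%, and that at the transition state of the ethyl member, 49%, are about the same. Placed on the path as a whole, the transition state is central in both members.

Both products keep the varied group on C3, beside the double bond to C9 and the single bond to C8. At the end of the path, the reaction energy in electronic energy between the reactant and the product, each at its lowest located minimum at ωB97M-V/def2-TZVP//B3LYP-D3(BJ)/def2-SVP in the gas phase for the 2-furyl member, 1.6 kcal/mol, is higher than that for the ethyl member, -3.4 kcal/mol. A second pair of barriers stands beside the first: the barrier in electronic energy above the reactant at its lowest located minimum at B3LYP-D3(BJ)/def2-SVP in the gas phase for the ethyl member, 22.9 kcal/mol, is higher than that for the 2-furyl member, 21.7 kcal/mol.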